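Two bonds have to be made in `O=[C:9]=[C:6](F)F.FC(F)(F)[C:3]#[C:4]Cl>>O=[C:9]1[C:6](F)(F)[C:4](Cl)=[C:3]1C(F)(F)F`: C6-C4 and C9-C3. No bond is broken outright in the drawing: C6-C9 drops to a single bond, and C3-C4, a triple bond in the alkyne, stands as the double bond of the ring. As drawn, from left to right, this step is a [2+2] cycloaddition of a ketene with an alkyne to a cyclobutenone. In `O=[C:9]=[C:6](F)F`, C9 carries the oxygen and C6 carries two fluorine atoms. In `FC(F)(F)[C:3]#[C:4]Cl`, C3 carries the trifluoromethyl group and C4 carries the chlorine atom, so the two ends of the alkyne differ. The drawn pairing joins C9 to C3 and C6 to C4. The carbonyl carbon C9 therefore ends up bonded to the carbon that bears the trifluoromethyl group, and the difluorinated carbon C6 ends up bonded to the carbon that bears the chlorine. The product `O=C1C(C(F)(F)F)=C(Cl)C1(F)F` holds a four-membered ring. Its ring atoms are the two carbons of the ketene and the two carbons of the alkyne, and its oxygen stays on the carbonyl carbon.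

To follow these atoms along the path, two conventions come in. The bond orders are of Wiberg's kind, in the IAO basis and the charges are IAO charges. Here the level is B3LYP-D3(BJ)/def2-SVP in the gas phase, energies are told in electronic energy and a barrier is measured from the complex of the two partners, save where something else is named. The distances to look at are C6-C4 and C9-C3: at 1% of the stretch of the path in which the bonds change, the electronic energy at B3LYP-D3(BJ)/def2-SVP in the gas phase is 7.6 kcal/mol above the complex of the two partners, with C6-C4 at 3.09 Å (bond order 0.02), C9-C3 at 2.37 Å (0.10).

Where does the transition state lie? The transition state is reached at 11% of the stretch of the path in which the bonds change. Is that early or late? Early or late is judged here by the bond orders: on average the two forming bonds have come 20% of their way at the transition state (early under 40%, late over 60%), which makes it early; the place on the way, in per cent of the stretch, is a second measure. How high does it stand? The climb to it comes to a 10.4 kcal/mol barrier at B3LYP-D3(BJ)/def2-SVP in the gas phase, in electronic energy, above the complex of the two partners. Beside it stands a 14.9 kcal/mol barrier at ωB97M-V/def2-TZVP//B3LYP-D3(BJ)/def2-SVP in the gas phase, in electronic energy, above the complex of the two partners.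

Which of the two new bonds has come further at that saddle point? At the transition state, C9-C3 is further along than C6-C4. Do the two bonds change together or one after the other? Along the path C6-C4 lags behind C9-C3. The path runs in two stages through a single transition state, with no minimum between them. Where along the stretch does each bond reach the middle of its change? C9-C3 reaches half of its change at 16% of the stretch of the path in which the bonds change, while C6-C4 reaches half of its change at 62% of that stretch.

C9-C3 and C6-C4 are again the bonds to look at: at 25% of the stretch of the path in which the bonds change, the electronic energy at B3LYP-D3(BJ)/def2-SVP in the gas phase is 5.1 kcal/mol above the complex of the two partners, with C6-C4 at 2.84 Å (bond order 0.22), C9-C3 at 1.58 Å (0.74). From the point at 25% of that stretch the energy has 78.5 kcal/mol yet to fall to the minimum at the product end of the path. The calculation finds a reaction energy of -73.4 kcal/mol at B3LYP-D3(BJ)/def2-SVP in the gas phase, in electronic energy, between the minima at the two ends of the path.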